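Two bonds have to break in `O=[C:8]1[CH2:5][C@H:4](c2ccc(C(F)(F)F)cc2)[O:9]1>>O=[C:8]=[CH2:5].FC(F)(F)c1ccc([CH:4]=[O:9])cc1`: C5-C4 and O9-C8. No new pair of atoms becomes bonded. The other two changes sit on bonds that stay: C5-C8 rises to a double bond, and C4-O9 rises to a double bond.

What does the starting structure look like? The reactant `O=[C:8]1[CH2:5][C@H:4](c2ccc(C(F)(F)F)cc2)[O:9]1` is a four-membered ring of three carbons and one oxygen. C8 holds a carbonyl oxygen outside the ring and is joined to O9 and to the methylene carbon C5. C4 is joined to C5 and to O9, and it carries one hydrogen and an aryl ring with a trifluoromethyl group para to C4. C4 is the one stereocentre.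

Where do the four ring atoms go? C5-C4 and O9-C8 share no atom, so the ring falls into two fragments of two ring atoms each. C8 and C5 stay joined as `[CH2:5]=[C:8]=O`. C8 ends up with two neighbours, the carbonyl oxygen and C5, both through double bonds, and C5 is a methylene end that keeps its two hydrogens.

What becomes of the other fragment? C4 and O9 stay joined as the aldehyde `[O:9]=[CH:4]c1ccc(C(F)(F)F)cc1`. C4 keeps its hydrogen and its aryl ring, and with the doubly bonded O9 it has three neighbours, so the stereocentre is gone.

What stays untouched? The aryl ring and the trifluoromethyl group are drawn unchanged on both sides of the arrow, and the carbonyl bond at C8 is drawn double on both sides.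

How high is the pass between the ring and the two fragments?

Each number in a solvent rests on single points at the gas-phase geometries, in electronic energy at B3LYP-D3(BJ)/def2-SVP, and is set against the gas phase; the barrier is counted from the minimum at the reactant end of the path; up to 0.5 kcal/mol counts as about the same.

The calculation gives this ring opening a barrier of 46.8 kcal/mol in the gas phase.

With the conductor-like model, acetonitrile leaves the barrier unchanged to the tenth of a kcal/mol; toluene raises it by 0.1 kcal/mol: both count as about the same as in the gas phase.

With SMD, acetonitrile raises the barrier by 0.7 kcal/mol; toluene raises it by 0.7 kcal/mol.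

Between the conductor-like model and SMD the barrier differs most for acetonitrile: by 0.7 kcal/mol, SMD's being the higher.

The charges are IAO charges.

The labelled atoms are the carbonyl carbon C8, the methylene carbon C5, the aryl-bearing carbon C4 and the ring oxygen O9; at them C5-C4 and O9-C8 break, while C5-C8 and C4-O9 each rise to a double bond.

At the transition state the labelled atoms bear 0.11 e more charge, signs aside, than at the reactant end of the path.

Take 100 steps computed alike whose labelled atoms bear over 0.10 e more charge, signs aside, at the transition state: acetonitrile in the conductor-like model lowers the barrier in 62 of them, leaves it about the same in 21 and raises it in 17; this step is among the 21 with about the same barrier; in SMD acetonitrile raises this step's barrier. B3LYP-D3(BJ)/def2-SVP puts this step's gas-phase barrier too low: on the same geometries ωB97M-V/def2-TZVP gives 54.2 kcal/mol.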